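`CO[B:6](OC)[CH2:7]/[CH:9]=[CH:1]/C.FC(F)[CH:2]=[O:3]`

Boron B6 carries two methoxy groups and the methylene carbon C7. C7 is joined to C9, C9 is double-bonded to C1, and C1 bears a methyl group. On the other molecule, the aldehyde carbon C2 carries a difluoromethyl group and a double bond to O3. The reaction as drawn is `CO[B:6](OC)[CH2:7]/[CH:9]=[CH:1]/C.FC(F)[CH:2]=[O:3]>>CO[B:6](OC)[O:3][C@@H:2](C(F)F)[C@H:1](C)[CH:9]=[CH2:7]`. As drawn, from left to right, this step is an allylboration of an aldehyde.

Reading the two sides against each other, C1-C2 forms, B6-O3 forms and C7-B6 breaks. C9-C7 rises to a double bond, C1-C9 drops to a single bond, and O3-C2 drops to a single bond as well. The reacting atoms make a ring of six, and in the calculation that ring is a boat at the transition state.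

From these structures the forecaster expected one stage with a single transition state. The forecaster reasoned that the methoxy groups would blunt the hold of boron on oxygen. It reasoned that the difluoromethyl group would make C2 a better electrophile and would lower the barrier. The forecaster argued that the methyl on C1 would add some cost at the forming bond. The forecaster judged that a boat would lie above a chair. The forecaster expected C1-C2 to change before C7-B6. It reasoned that C7-B6 would loosen only once C1-C2 was forming. The transition state should be central, with partial bonds of intermediate length.

Now to the path itself, where the level is B3LYP-D3(BJ)/def2-SVP in the gas phase and the energies are given in electronic energy, unless something else is named; a barrier is counted from the complex of the two partners. By bond order is meant the Wiberg bond order in the IAO basis, by charge the IAO charge. The contact to watch is B6-O3, and in the calculation 1% into the stretch of the path in which the bonds change, the electronic energy at B3LYP-D3(BJ)/def2-SVP in the gas phase stands at 5.5 kcal/mol above the complex of the two partners; C1-C2 is 2.80 Å long (bond order 0.04), B6-O3 is 2.29 Å long (0.12), C7-B6 is 1.62 Å long (0.91).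

Where does the transition state lie? The transition state comes at 45% of the stretch of the path in which the bonds change. The blind forecast that the transition state would be central does not hold: the three forming and breaking bonds have made 34% of their change in bond order at the transition state, on average: by that measure (under 40% early, over 60% late) it is early; where it lies on the way, in per cent of the stretch, is another measure. How do B6-O3 and C1-C2 stand against each other there? B6-O3 is further along than C1-C2 at the transition state.

How high is the pass? The calculation gives a barrier in electronic energy above the complex of the two partners at ωB97M-V/def2-TZVP//B3LYP-D3(BJ)/def2-SVP in the gas phase that comes to 17.2 kcal/mol. For the path itself it gives a barrier in electronic energy above the complex of the two partners at B3LYP-D3(BJ)/def2-SVP in the gas phase that comes to 13.4 kcal/mol. The blind forecast of 16.0 kcal/mol for the barrier in electronic energy above the complex of the two partners at B3LYP-D3(BJ)/def2-SVP in the gas phase came out 2.6 kcal/mol too high.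

Do B6-O3 and C7-B6 change together or one after the other? Along the path B6-O3 changes before C7-B6. B6-O3 is half changed at 42% of the stretch of the path in which the bonds change, and C7-B6 is half changed at 62% of that stretch. As for the carbon-carbon bond against the carbon-boron bond, the blind forecast that C1-C2 would change before C7-B6 along the path stays open: the calculation does not settle it.

How many stages does the path run through? The forecast that the path would run in one stage holds: the path has a single stage.

Turn now to C7-B6. 76% into the stretch of the path in which the bonds change, the electronic energy at B3LYP-D3(BJ)/def2-SVP in the gas phase stands at 1.0 kcal/mol below the complex of the two partners; C1-C2 is 1.89 Å long (bond order 0.74), B6-O3 is 1.43 Å long (0.94), C7-B6 is 2.09 Å long (0.26). At 76% of that stretch the path is not yet at its end: the energy there lies 39.0 kcal/mol above the minimum at the product end of the path. The whole step has a -40.0 kcal/mol reaction energy in electronic energy between the minima at the two ends of the path at B3LYP-D3(BJ)/def2-SVP in the gas phase.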